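Which bonds have to be made and which broken, by atom label, in this reaction: `[N-:1]=[N+:3]=[O:8].COC(=O)O[CH:5]=[C:2](C)C>>COC(=O)O[C@H:5]1[O:8][N:3]=[N:1][C:2]1(C)C`?

The step drawn here, read from left to right, is a 1,3-dipolar cycloaddition of nitrous oxide to an alkene.

Two bonds form: O8-C5 and N1-C2. No bond breaks as drawn. C5-C2 drops to a single bond, and O8-N3 drops to a single bond.

What are the two molecules? Nitrous oxide is a chain of three atoms, with N3 in the middle, N1 and O8 at the ends, and a double bond drawn from N3 to each end. N1 bears a formal negative charge and N3 a formal positive charge. The alkene has its double bond between C5 and C2. C5 carries one hydrogen and the oxygen of a methyl carbonate group, and C2 carries two methyl groups.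

Which end of the chain meets which alkene carbon? The oxygen end meets the carbon with the carbonate, and the nitrogen end meets the carbon with the two methyl groups.

What does the product look like? It is a neutral five-membered ring of three heteroatoms and two carbons, and C5 is drawn as a stereocentre.

The zero of every barrier is the separated molecules; the barriers told here are electronic energies, all at B3LYP-D3(BJ)/def2-SVP; nothing was optimised in a solvent model: the gas-phase geometries are kept, and the energy in such a model is computed on them as they are. This step's barrier is 24.3 kcal/mol in a conductor-like polarizable continuum model of acetonitrile and 22.4 kcal/mol in the SMD (solvation model based on density) continuum model of acetonitrile; the shift with the change of model is -1.9 kcal/mol. Taking the 284 counted steps of the class together, the median of the shifts is -1.5 kcal/mol, and -1.9 kcal/mol to -1.2 kcal/mol is the span of eight in ten; this step is one of the counted; it lies at the lower edge of that span. With a further step of the class in view, the estimate of the barrier in the SMD model of acetonitrile is the value in the conductor-like model of acetonitrile less 1.5 kcal/mol, the margin being 0.4 kcal/mol (so far does the span reach from its median); that margin is on the change of model alone. For the step at hand, 24.3 kcal/mol less 1.5 kcal/mol gives 22.8 kcal/mol; in the SMD model of acetonitrile the calculation finds 22.4 kcal/mol, so that 0.4 kcal/mol lies between the two, inside the margin; with nothing taken off the gap would be 1.9 kcal/mol.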